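`C/[C:2](=[CH:3]/[C:6](c1ccco1)=[O:7])[O:1][CH:8]=O`

C2 carries a methyl group and the oxygen O1, and O1 carries the formyl carbon C8. C6 carries a furan ring and the oxygen O7, and the CH carbon C3 links C2 to C6. The step as drawn is `C/[C:2](=[CH:3]/[C:6](c1ccco1)=[O:7])[O:1][CH:8]=O>>C[C:2](/[CH:3]=[C:6](/c1ccco1)[O:7][CH:8]=O)=[O:1]`.

As drawn, from left to right, this step is a 1,5-shift of an acyl group between the two oxygens of an enol ester of a 1,3-dicarbonyl compound.

Which bonds change? O7-C8 forms and O1-C8 breaks. C6-C3 rises to a double bond, and C2-O1 rises to a double bond. O7-C6 drops to a single bond, and C3-C2 drops to a single bond.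

What should the climb cost? The forecaster pictured C8 as tetrahedral at the transition state, bound to both O1 and O7. It reasoned that the carbonyl at C8 would have to bend out of conjugation. It judged both oxygens to be weak nucleophiles. A formyl carbon should be fairly electrophilic, and that should keep the cost in check. A neutral carbonyl oxygen as nucleophile would still need considerable reorganisation.

Which side should be favoured? The forecaster reasoned that the furan ring would prefer the enol carbon. It expected the ring to donate into the enone there, so the product should be the favoured side.

How high does the saddle point stand? Barriers are counted from the reactant at its lowest located minimum; unless something else is named they are given in electronic energy, in the gas phase, at ωB97M-V/def2-TZVP//B3LYP-D3(BJ)/def2-SVP. The calculation gives a 12.1 kcal/mol barrier in electronic energy above the reactant at its lowest located minimum at ωB97M-V/def2-TZVP//B3LYP-D3(BJ)/def2-SVP in the gas phase. The blind forecast of 29.0 kcal/mol for the barrier in electronic energy above the reactant at its lowest located minimum at ωB97M-V/def2-TZVP//B3LYP-D3(BJ)/def2-SVP in the gas phase was 16.9 kcal/mol too high.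

From where else can the count start? The reactant end of the path offers a second start. That count yields a 12.1 kcal/mol barrier in electronic energy above the minimum at the reactant end of the path at ωB97M-V/def2-TZVP//B3LYP-D3(BJ)/def2-SVP in the gas phase.

What does the level of theory do? Side by side, the barrier in electronic energy above the reactant at its lowest located minimum in the gas phase, always with the saddle point and the minima on both sides as optimised at B3LYP-D3(BJ)/def2-SVP, comes to 10.8 kcal/mol at B3LYP-D3(BJ)/def2-SVP, 10.4 kcal/mol at B3LYP-D3(BJ)/def2-TZVP, 13.0 kcal/mol at ωB97X-D/def2-SVP, 12.5 kcal/mol at ωB97X-D/def2-TZVP and 12.1 kcal/mol at ωB97M-V/def2-TZVP. Staying with one functional, in electronic energy in the gas phase, the change from B3LYP-D3(BJ)/def2-SVP to B3LYP-D3(BJ)/def2-TZVP//B3LYP-D3(BJ)/def2-SVP moves the barrier, counted from the reactant at its lowest located minimum, by 0.4 kcal/mol, which counts as about the same. Switching the functional, in electronic energy in the gas phase, the change from B3LYP-D3(BJ)/def2-SVP to ωB97X-D/def2-SVP//B3LYP-D3(BJ)/def2-SVP raises the barrier, counted from the reactant at its lowest located minimum, by 2.3 kcal/mol. Switching the functional and the basis set, in electronic energy in the gas phase, the change from B3LYP-D3(BJ)/def2-SVP to ωB97X-D/def2-TZVP//B3LYP-D3(BJ)/def2-SVP raises the barrier, counted from the reactant at its lowest located minimum, by 1.8 kcal/mol.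

Where does the step lead? The path ends with a reaction energy of 0.5 kcal/mol in electronic energy between the minima at the two ends of the path at ωB97M-V/def2-TZVP//B3LYP-D3(BJ)/def2-SVP in the gas phase. The same path shows a reaction energy of 0.2 kcal/mol in electronic energy between the minima at the two ends of the path at B3LYP-D3(BJ)/def2-SVP in the gas phase. The two isomers show a reaction energy of 0.4 kcal/mol in electronic energy between the separate, relaxed molecules of the two sides at ωB97M-V/def2-TZVP//B3LYP-D3(BJ)/def2-SVP in the gas phase. The blind forecast of -1.5 kcal/mol for the reaction energy in electronic energy between the separate, relaxed molecules of the two sides at ωB97M-V/def2-TZVP//B3LYP-D3(BJ)/def2-SVP in the gas phase was 1.9 kcal/mol too low, which counts as a hit.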